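Bonds first: in `CCC[C:6](=[O:5])[N-:8][N+:1]#[C:4]c1ccccc1>>CCC[c:6]1[o:5][c:4](-c2ccccc2)[n:1][n:8]1` the one to be made is C4-O5, and no pair of atoms joined on the left is parted on the right. As drawn, from left to right, this step is a ring closure of an N-acyl nitrile imine to a 1,3,4-oxadiazole. The left side is a single open-chain molecule. In it, C6 carries a double bond to O5 and a single bond to N8, N8 bears a formal negative charge, and N1 bears a formal positive charge and is joined to C4 by a triple bond. O5 and C4 stand at the two ends of the chain O5, C6, N8, N1, C4, and the new bond C4-O5 joins these ends. The right side is again a single molecule, neutral, with a five-membered ring holding one oxygen, two nitrogens and two carbons. Written with localised bonds, that ring shows three further changes of drawn bond order. C6-O5 drops to a single bond. N8-C6 rises to a double bond. C4-N1 changes from the triple bond of the left side to a double bond. Both formal charges of the left side are gone on the right. A propyl group sits on C6 and a phenyl group on C4. Both reaction energies are taken between the reactant and the product, each at its lowest located minimum, the reactant side's energy being taken off the product side's; everything here is at B3LYP-D3(BJ)/def2-SVP in the gas phase, the geometries and harmonic frequencies too; in this class one molecule becomes another. For this step the calculation gives a reaction energy of -32.4 kcal/mol in electronic energy and of -30.6 kcal/mol with zero-point energy: its correction is +1.8 kcal/mol. Zero-point energy is what vibrations hold even at absolute zero; no molecule is gained or lost here, so the correction reflects stiffer or softer vibrations, not more or fewer of them. Whatever the class, over 14,077 computed steps in which one molecule becomes another, the largest with 26 non-hydrogen atoms, the median correction is 0.0 kcal/mol, four in five from -0.9 kcal/mol to +1.8 kcal/mol; a step of an unknown class can go by its electronic reaction energy alone, give or take 1.8 kcal/mol. In this class by itself 134 steps are counted: a median correction of +1.6 kcal/mol, with four in five from +1.5 kcal/mol to +1.9 kcal/mol; this step lies inside that range. The reaction energy with zero-point energy of a further step of this class is estimated by its electronic reaction energy plus 1.6 kcal/mol, the margin being 0.3 kcal/mol, as far as that range reaches from the median; neither margin says how accurate a reaction energy is at this level: each measures the spread of the correction. This step by the coarser rule: -32.4 kcal/mol unchanged, against -30.6 kcal/mol from the calculation, a gap of 1.8 kcal/mol, inside that rule's margin of 1.8 kcal/mol. By the class's rule the estimate is -32.4 kcal/mol plus 1.6 kcal/mol, or -30.8 kcal/mol: a gap of 0.2 kcal/mol to the computed -30.6 kcal/mol, inside that rule's margin of 0.3 kcal/mol; here the class's rule comes nearer. With the geometries unchanged, a better level, ωB97M-V/def2-TZVP, gives this step an electronic reaction energy of -41.6 kcal/mol.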